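Let us put the step on the board: `Cc1ccc[n:2]c1.C[CH:9](C)[Cl:4]>>Cc1ccc[n+:2]([CH:9](C)C)c1.[Cl-:4]`. The forecaster thought at once of N2 attacking C9 from the back side and of Cl4 departing. The step drawn here, read from left to right, is a Menshutkin-type alkylation of an azine at nitrogen by an alkyl halide. Partner A is `Cc1ccc[n:2]c1`, which bears N2, and partner B is `C[CH:9](C)[Cl:4]`, which bears Cl4 and C9.

We read the drawing slowly. Partner A is a six-membered ring with N2 in it, and a methyl group stands on a ring carbon with one ring carbon between it and N2. In partner B, C9 carries Cl4, two methyl groups and one hydrogen. The new bond N2-C9 forms and C9-Cl4 breaks, so N2 ends with a formal positive charge and Cl4 leaves as a chloride anion. Two neutral molecules go in, and a cation and an anion come out.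

The forecaster reasoned that a neutral nitrogen would have to displace a halide from a secondary carbon. The forecaster argued that polar surroundings would ease the creation of charge, but it still judged the step demanding. The two methyl groups on C9 should raise the barrier, and they should lengthen both partial bonds. The forecaster expected only a slight push from the ring methyl group, which would sit too remote to interfere at N2. Chloride was thought to be a moderate leaving group. Then the forecaster guessed a figure for the barrier above the encounter complex. The forecaster expected the carbon-chlorine bond at the transition state to be stretched well past its normal length. It expected the forming nitrogen-carbon bond to stay long as well. Both bonds should be stretched and neither should be close to complete, so the forecaster judged the transition state to be central.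

What we want from the calculation is how long those two bonds are at the saddle point, how high the barrier stands, and how far each bond has moved. We take the bond that has to break. In the calculation we begin with C9-Cl4 measuring 1.86 Å at the reactant end of the path. The optimised structure then has C9-Cl4 measuring 2.47 Å at the transition state. The forecast of 2.40 Å for C9-Cl4 was 0.07 Å too short, which counts as a hit. The other partial bond shows N2-C9 measuring 2.37 Å. The forecast of 2.10 Å for N2-C9 was 0.27 Å too short. The finished bond comes to N2-C9 measuring 1.50 Å at the product end of the path. The three reacting atoms span an angle N2-C9-Cl4 of 154° at the transition state.

Energies come next, and we fix the convention on the board: energies are given in electronic energy at ωB97M-V/def2-TZVP//B3LYP-D3(BJ)/ma-def2-SVP (with p functions on hydrogen) in a conductor-like polarizable continuum model of acetonitrile, unless something else is named, and a barrier is counted from the complex of the two partners; the geometries were optimised in that medium too. Across the whole step the calculation gives a -14.9 kcal/mol reaction energy in electronic energy between the minima at the two ends of the path at ωB97M-V/def2-TZVP//B3LYP-D3(BJ)/ma-def2-SVP (with p functions on hydrogen) in a conductor-like polarizable continuum model of acetonitrile. Between the two ends the path crosses a barrier of 24.7 kcal/mol in electronic energy above the complex of the two partners at ωB97M-V/def2-TZVP//B3LYP-D3(BJ)/ma-def2-SVP (with p functions on hydrogen) in a conductor-like polarizable continuum model of acetonitrile. The blind forecast of 25.0 kcal/mol for the barrier in electronic energy above the complex of the two partners at ωB97M-V/def2-TZVP//B3LYP-D3(BJ)/ma-def2-SVP (with p functions on hydrogen) in a conductor-like polarizable continuum model of acetonitrile was 0.3 kcal/mol too high, which counts as a hit.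

For the look of the transition state we need one more convention: by bond order is meant the Wiberg bond order in the IAO basis, by charge the IAO charge, at B3LYP-D3(BJ)/ma-def2-SVP (with p functions on hydrogen). On Cl4 we write -0.22 e on Cl4 at the reactant end of the path, then -0.71 e on Cl4 at the transition state. On C9 we write -0.02 e on C9 at the reactant end of the path, then 0.15 e on C9 at the transition state. On N2 we write -0.33 e on N2 at the reactant end of the path, then -0.23 e on N2 at the transition state. Between the two molecules, partner A has given up 0.17 e of charge at the transition state, and partner B has taken up 0.17 e of charge at the transition state.

The partial bonds carry a bond order of 0.21 for N2-C9 at the transition state and a bond order of 0.38 for C9-Cl4. Now we draw the sequence under them. Along the path the bonds change in one stage. Along the path C9-Cl4 changes before N2-C9. At the transition state, N2-C9 is less advanced than C9-Cl4. Measured against the bonds of the product, N2-C9 has covered 23% of the way to its product bond order at the transition state, and C9-Cl4 has covered 59% of the way to its product bond order. The two forming and breaking bonds have made 41% of their change in bond order on average. The blind forecast that the transition state would be central holds: this is a central transition state.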